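The reaction as drawn is `C1[C@H]2[C@@H](C)CC[C@@H]([C:2](=[CH2:4])C(O[C@H]3[C@@H]([C@H]([C@@H]([C@H](O3)CO)O)O)O)=O)CC2=C(C)C1=O.C[C:1](C)C>>C1[C@H]([C:2]([CH2:4][C:1](C)(C)C)C(=O)O[C@H]2[C@H](O)[C@H]([C@@H]([C@H](O2)CO)O)O)CC[C@@H]([C@H]2C1=C(C(C2)=O)C)C`. In the substrate, C4 is a terminal methylene carbon, doubly bonded to C2 and carrying two hydrogens. C2 carries no hydrogen. Its three neighbours are C4, the carbonyl carbon of the ester group and a ring carbon of the bicyclic ketone framework. The oxygen of the ester group joins that carbonyl carbon to a sugar ring, and neither this sugar ring nor the ketone framework holds a reacting atom. In the tert-butyl radical, C1 is the radical centre and bears three methyl groups.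

In kind, the step is an addition of a carbon radical to the methylene carbon of an alkene that bears a carbonyl group.

The drawn structures ask for a short list of changes. C4-C1 forms. C4-C2 turns into a single bond. C2 is the radical centre of the product, with the ester group directly on it, and C1 is now a quaternary carbon.

What the drawings leave open is the shape and height of the step. How far apart are C4 and C1 at the saddle point? What length does C4-C2 have there, beside its lengths in the reactant and the product?

The saddle point shows C4-C1 measuring 2.35 Å in the transition state and a C4-C2 distance of 1.35 Å at the transition state. Beside these stand a C4-C2 distance of 1.33 Å at the reactant end and a C4-C2 distance of 1.49 Å at the product end. The new bond comes to a C4-C1 distance of 1.56 Å in the path's last minimum.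

How high, then, is the step, and where does it finish in energy? For the energies, the scale is gas-phase electronic energy, from the partners' complex. OrbMol v2 (a neural network potential) yielded both geometries and energies. The calculation finds a barrier that comes to 1.3 kcal/mol. For the step as a whole there is a reaction energy that comes to -27.9 kcal/mol from the first minimum to the last. The barrier is counted from a single arrangement and conformer of the partners, and a lower one is not ruled out. The potential aims to copy ωB97M-V with def2-TZVPD.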